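`COC(=O)C[C:7](=[CH2:3])[CH2:4][O:5][C:8](OC)=[S:6]>>COC(=O)C[C:7]([CH2:3][S:6][C:8](OC)=[O:5])=[CH2:4]`

`CO[C:8]([O:5][CH2:4][C:7](c1ccccc1)=[CH2:3])=[S:6]>>CO[C:8](=[O:5])[S:6][CH2:3][C:7](c1ccccc1)=[CH2:4]`

Each of the two reactions drawn here, read from left to right, is a [3,3] rearrangement of an O-allylic thiono compound to the S-allylic thiolo compound, drawn as one step.

In both the (methoxycarbonyl)methyl member and the phenyl member, the same chain of atoms reacts: the terminal methylene carbon C3 is double-bonded to C7, C7 is joined to the methylene carbon C4, C4 to the oxygen O5 and O5 to the carbon C8. C8 carries a methoxy group and a double bond to the sulfur S6. In both reactions, the new bond S6-C3 forms and O5-C4 breaks in the same step. Meanwhile, C8-O5 rises to a double bond, S6-C8 drops to a single bond, C4-C7 rises to a double bond and C7-C3 drops to a single bond. The one group that is changed sits on C7, an atom bonded to both C3 and C4, the two carbons where a bond forms or breaks. In the (methoxycarbonyl)methyl member, that group is attached to C7 through its methylene carbon; in the phenyl member, it is attached through a ring carbon. Each product is a thiolo compound, with C4 as its terminal methylene carbon and the methoxy group still on C8.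

Two barriers that lie 1.0 kcal/mol or less apart count as too close to call; for either member a barrier is the height above the reactant at its lowest located minimum; the barriers are told in electronic energy, all of them at B3LYP-D3(BJ)/def2-SVP; one set of geometries, from the gas phase, serves both media.

The (methoxycarbonyl)methyl member's barrier stands at 24.4 kcal/mol and the phenyl member's at 23.7 kcal/mol in the gas phase: 0.7 kcal/mol apart, and so too close to call.

In a conductor-like polarizable continuum model of acetonitrile one finds a barrier of 24.4 kcal/mol for the (methoxycarbonyl)methyl member and of 23.1 kcal/mol for the phenyl member: the two lie 1.3 kcal/mol apart, and the phenyl member has the lower barrier.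

Set against the gas phase, the conductor-like model of acetonitrile moves the (methoxycarbonyl)methyl member's barrier by 0.0 kcal/mol and the phenyl member's by -0.6 kcal/mol; taken as the phenyl member's barrier less the (methoxycarbonyl)methyl member's, the gap is -0.7 kcal/mol in the gas phase and -1.3 kcal/mol in the conductor-like model of acetonitrile, a move of 0.6 kcal/mol.

For the 143 pairs counted in this class, which 121 reactions make up, by size, the median move is 1.6 kcal/mol for a barrier and 0.5 kcal/mol for a gap, and eight gaps of ten move by 1.3 kcal/mol or less; where the gap is called in the gas phase, in 79 pairs, the order holds in the conductor-like model of acetonitrile in 53, turns in none and is too close to call in 26; this pair is among those counted.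

If a further pair of this class is in question, the estimate of the gap in the conductor-like model of acetonitrile is the gap in the gas phase, to within 1.3 kcal/mol in eight cases of ten; against a gap's 0.5 kcal/mol, a barrier's own median move is 1.6 kcal/mol: twice as much or more; none of these numbers says how accurate the continuum model is.

The gap of this pair moves by 0.6 kcal/mol, which lies within the 1.3 kcal/mol of eight in ten; in the gas phase the two are too close to call; in the conductor-like model of acetonitrile the phenyl member has the lower barrier.

How often such an estimate holds was counted on some computed cases of the class; for further cases it may hold less often.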